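I start with what the forecaster could see. It had the two sides of the reaction and the list of bonds that change. It had no energy, no length and no charge from the calculation. I take the same seat and read the structures. The step as drawn is `C[C:8]1=[C:9](Cl)[CH2:5][N:1]=[N:2][CH2:7]1>>C[C:8]([C:9](Cl)=[CH2:5])=[CH2:7].[N:1]#[N:2]`. As drawn, from left to right, this step is a retro-Diels-Alder loss of dinitrogen from a 3,6-dihydropyridazine to a diene.

The reactant is a six-membered ring. Going round it I meet C8, C9, C5, N1, N2 and C7. C8 carries a methyl group and C9 carries a chlorine. C8 and C9 share a double bond, and N1 and N2 share another. C5 and C7 are methylene carbons, each bound to one nitrogen. Two bonds break, C5-N1 and C7-N2. The nitrogen pair leaves as dinitrogen, and N2-N1 rises to a triple bond. C5-C9 and C8-C7 each rise to a double bond. C9-C8 drops to a single bond. What remains is an open diene with the methyl group and the chlorine on its two inner carbons. I commit to that reading before I go on.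

Now the forecast. The forecaster reasoned that the strong triple bond of dinitrogen and the conjugated diene should make the step strongly exothermic. It concluded that the saddle point should then be early. The ring should still look like the reactant there. Next it thought about the height. It reasoned that the azo group should be a poor partner in the ring, and it argued that the stable leaving fragment should ease the barrier. The forecaster thought that the chlorine on C9 should be slightly withdrawing, and it expected a small asymmetry. It expected C5-N1 to be stretched more than C7-N2. The forecaster concluded on a figure for the barrier and on a length for each breaking bond.

I turn to the computed structures and take the breaking bonds one at a time. The optimised ring has C5-N1 at 1.50 Å at the reactant end of the path and C7-N2 at 1.49 Å. I then read C5-N1 at 1.83 Å at the transition state. The forecast of 2.10 Å for C5-N1 was 0.27 Å too long. The partner bond comes to C7-N2 at 1.84 Å. The forecast of 2.05 Å for C7-N2 was 0.21 Å too long. C5-N1 at the transition state, 1.83 Å, and C7-N2, 1.84 Å, are about the same.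

Lengths are one measure, and I want a second. Charges are IAO charges and bond orders are Wiberg bond orders in the IAO basis, at B3LYP-D3(BJ)/def2-SVP. The two breaking bonds show C5-N1 with a bond order of 0.58 at the transition state and C7-N2 with a bond order of 0.58. On the carbon side I find C5-C9 with a bond order of 1.28, C8-C7 with a bond order of 1.27 and C9-C8 with a bond order of 1.49. The nitrogen pair has N2-N1 with a bond order of 2.36.

Now the charges, atom by atom. One methylene end has C5 with a charge of -0.19 e at the reactant end of the path and C5 with a charge of -0.23 e at the transition state. The other methylene end has C7 with a charge of -0.18 e at the reactant end of the path and C7 with a charge of -0.21 e at the transition state. On the nitrogen bound to it I see N2 with a charge of -0.09 e at the reactant end of the path and N2 with a charge of -0.06 e at the transition state. Its neighbour has N1 with a charge of -0.09 e at the reactant end of the path and N1 with a charge of -0.06 e at the transition state.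

How does the path run? The path has a single stage, and along the path C7-N2 and C5-N1 change together. C7-N2 and C5-N1 are about equally far along at the transition state. C5-N1 stands at 39% of its change in bond order at the transition state, and C7-N2 stands at 40% of its change in bond order. On average the two breaking bonds stand at 40% of their change in bond order. Now the placing along the path: the blind forecast that the transition state would be early holds: the saddle point is early.

That leaves the energy, and I fix the convention before any figure. Barriers are counted from the reactant at its lowest located minimum; unless something else is named they are given in enthalpy, in the gas phase, at ωB97M-V/def2-TZVP//B3LYP-D3(BJ)/def2-SVP. For the whole change I find a reaction energy in enthalpy between the separate, relaxed molecules of the two sides at ωB97M-V/def2-TZVP//B3LYP-D3(BJ)/def2-SVP in the gas phase that comes to -38.2 kcal/mol. How high is the climb? The barrier in enthalpy above the reactant at its lowest located minimum in the gas phase, always with the saddle point and the minima on both sides as optimised at B3LYP-D3(BJ)/def2-SVP, comes to 9.7 kcal/mol at B3LYP-D3(BJ)/def2-SVP, 11.9 kcal/mol at M06-2X/6-31G(d), 11.4 kcal/mol at M06-2X/def2-TZVP, 15.5 kcal/mol at ωB97X-D/def2-SVP and 12.4 kcal/mol at ωB97M-V/def2-TZVP. The blind forecast of 24.0 kcal/mol for the barrier in enthalpy above the reactant at its lowest located minimum at ωB97M-V/def2-TZVP//B3LYP-D3(BJ)/def2-SVP in the gas phase was 11.6 kcal/mol too high.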